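`C[CH:4]1CNC(=O)[CH:8]1[C-:9]=[NH2+:6]`

Look at the reactant first and read off what sits around the reacting atoms. The ring holds C4, a methylene group, the amide nitrogen, the amide carbonyl carbon and C8. C4 carries a methyl group. C8 stands right next to the amide carbonyl and is bonded to C4 in the ring. C8 also carries the side chain, which is C9 with a formal negative charge, doubly bonded to N6. N6 bears a formal positive charge and two hydrogens.

Here is the reaction as drawn: `C[CH:4]1CNC(=O)[CH:8]1[C-:9]=[NH2+:6]>>C[CH:4]1CNC(=O)[CH:8]=[C:9]1[NH2:6]`

Now compare the two sides. The ring of the reactant has five atoms and the ring of the product has six. Both formal charges are gone on the right. C4-C9 forms and C4-C8 breaks. C9-N6 drops to a single bond and C9-C8 rises to a double bond. C9 is now a ring member, with the amino group on it, and the methyl group stays on C4.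

What is open? How high is the barrier? Does the path have one stage or several? Where does the transition state lie? Do C4-C9 and C4-C8 change together or one after the other?

You need two conventions now. Barriers are counted from the minimum at the reactant end of the path; unless something else is named they are given in electronic energy, in the gas phase, at B3LYP-D3(BJ)/def2-SVP. Likewise, the bond orders are of Wiberg's kind, in the IAO basis and the charges are IAO charges.

Walk along the path with your eye on C4-C9 and C4-C8. In the calculation, at 2% of the stretch of the path in which the bonds change the electronic energy at B3LYP-D3(BJ)/def2-SVP in the gas phase is 13.2 kcal/mol above the minimum at the reactant end of the path, with C4-C9 at 2.29 Å (bond order 0.06), C4-C8 at 1.61 Å (0.91).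

How many stages does this walk have? The path has a single stage. And where is the top? The transition state comes at 51% of the stretch of the path in which the bonds change, and judged by how far the bond changes have come, the transition state is central. At this saddle point C4, C8 and C9 form a ring of three atoms, and C9-N6 lies outside it. What do the two ring bonds look like there? Along the computed path, at 51% of the stretch of the path in which the bonds change the electronic energy at B3LYP-D3(BJ)/def2-SVP in the gas phase is 41.1 kcal/mol above the minimum at the reactant end of the path, with C4-C9 at 1.95 Å (bond order 0.42), C4-C8 at 2.00 Å (0.47).

How high is this top? The climb comes out as a 41.1 kcal/mol barrier in electronic energy above the minimum at the reactant end of the path at B3LYP-D3(BJ)/def2-SVP in the gas phase. Beside it stands a 42.6 kcal/mol barrier in electronic energy above the minimum at the reactant end of the path at ωB97M-V/def2-TZVP//B3LYP-D3(BJ)/def2-SVP in the gas phase.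

Back to the two bonds and their timing. C4-C9 reaches half of its change at 56% of the stretch of the path in which the bonds change, and C4-C8 reaches half of its change at 50% of that stretch.

Now go on past the top and look at the same two bonds once more. On the computed path, at 96% of the stretch of the path in which the bonds change the electronic energy at B3LYP-D3(BJ)/def2-SVP in the gas phase is 3.0 kcal/mol above the minimum at the reactant end of the path, with C4-C9 at 1.63 Å (bond order 0.90), C4-C8 at 2.25 Å (0.04). At 96% of that stretch the path is not yet at its end: the energy there lies 42.9 kcal/mol above the minimum at the product end of the path. For the whole step the calculation gives a reaction energy of -39.9 kcal/mol in electronic energy between the minima at the two ends of the path at B3LYP-D3(BJ)/def2-SVP in the gas phase.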